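How far along its path does the saddle point of this step lie, and where does that stand among steps of its kind?

Good question, and the place to begin is the drawing, with what sits on each reacting atom: `[CH2:3]=[N+:5]=[N-:8].CC[C:1](C)=[CH2:9]>>CC[C@:1]1(C)[N:8]=[N:5][CH2:3][CH2:9]1`. On the left stands `[CH2:3]=[N+:5]=[N-:8]`, a chain of three heavy atoms. Its carbon, C3, carries two hydrogens. The middle atom, N5, bears the formal positive charge, and the end atom, N8, bears the formal negative charge. Its partner is `CC[C:1](C)=[CH2:9]`, an alkene. C9 is a methylene end with two hydrogens. C1 carries two carbon groups, a methyl group and an ethyl group.

As drawn, from left to right, this step is a 1,3-dipolar cycloaddition of a diazo compound to an alkene.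

Now let us follow the atoms across the arrow, one at a time. The two ends of the alkene carry different groups, and the two ends of the chain are different atoms, so it pays to read the labels with care. The carbon of the chain goes to the methylene end of the alkene, and the end nitrogen goes to the carbon with the two groups. C3 meets C9, and the new bond C3-C9 forms. N8 meets C1, and the new bond N8-C1 forms. Those are the two bonds that form. C3-N5 drops to a single bond, and C9-C1 drops to a single bond. The nitrogen-nitrogen link is drawn as a double bond on both sides of the arrow.

Look next at the right-hand side. The product `CC[C@@:1]1(C)[CH2:9][CH2:3][N:5]=[N:8]1` is drawn as a ring of five atoms, running C1, N8, N5, C3, C9 and back to C1. C3 and C9 are now two linked methylene groups. C1 has four neighbours: the methyl group, the ethyl group, N8 and C9. The methyl and ethyl groups stay on C1 across the whole step.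

Between these two ends lies the saddle point of the path, where the reacting atoms C3, N5, N8, C1 and C9 form a ring of five atoms.

At B3LYP-D3(BJ)/def2-SVP in the gas phase: electronic energies, counted from the complex of the two partners; a bond's progress is the share made of its change in Wiberg bond order between the path's two ends. The step has a barrier of 18.4 kcal/mol and a reaction energy of -29.9 kcal/mol. At the saddle point C3-C9 measures 2.25 Å (bond order 0.35) and N8-C1 measures 2.32 Å (bond order 0.26). There the two forming bonds have come 32% of their way on the mean; in its class, 657 steps computed alike, the median is 34% and eight of ten lie between 27% and 39%: this step lies inside that span. Halved at the median of their reaction energies, -23.3 kcal/mol, these steps show a median of 32% at the saddle points of the more downhill half and of 37% in the other half: in this class the bonds have come less far at the saddle points of the more downhill steps; this step is of the more downhill half. Its class beside two others computed alike, in the order of their median reaction energies; each gives that median and the median of how far the bonds have come at the saddle points: a 1,3-dipolar cycloaddition of a nitrile oxide to an alkene, 1,461 steps: -34.6 kcal/mol, 26%; this step's class, 657 steps: -23.3 kcal/mol, 34%; a Cope rearrangement, 509 steps: -2.0 kcal/mol, 49%. On a next step of this step's class allow for 7 points to either side of the class's median: eight of ten or more of its steps lie within that; less far the more downhill that next step is. For steps of this kind the more reliable ωB97M-V/def2-TZVP puts the reaction energy about 8 kcal/mol lower than B3LYP-D3(BJ)/def2-SVP does, which would make it about -38 kcal/mol for this step. At ωB97M-V/def2-TZVP the median reaction energy for this step's class would be about -31 kcal/mol in place of -23.3 kcal/mol. At ωB97M-V/def2-TZVP the median reaction energy for the 1,3-dipolar cycloaddition of a nitrile oxide to an alkene would be about -45 kcal/mol in place of -34.6 kcal/mol.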